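How high is the barrier when a radical centre on an aromatic ring closes onto the allyl group carried by the oxygen on the neighbouring ring carbon? The reaction as drawn is `c1(C)c(CCOc2c(OC[CH:3]=[CH2:7])[c:1]cc(c2)[C@](O)(C(=O)O)C(F)(F)F)sc(n1)-c1ccc(cc1)Cl>>[C@H:3]1([CH2:7])[c:1]2cc([C@](O)(C(O)=O)C(F)(F)F)cc(c2OC1)OCCc1sc(nc1C)-c1ccc(Cl)cc1`. The change drawn is a closure of a five-membered ring by an aryl radical on an allyl group.

In the reactant, C1 is a ring carbon that bears an unpaired electron and no hydrogen. One of its ring neighbours carries the oxygen of the allyl group, and from that oxygen a methylene group leads to C3, which is doubly bonded to the terminal carbon C7. The other neighbour of C1 bears a hydrogen, and the ring carbon beyond it holds the stereocentre with its hydroxyl, carboxylic acid and trifluoromethyl groups. A second ether oxygen on the ring starts a two-carbon chain to a thiazole ring.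

One bond is drawn as forming, C3-C1, and none as breaking. C7-C3 turns into a single bond, and in the product the unpaired electron sits on C7, a methylene carbon outside the new ring.

How far apart are C3 and C1 in the transition structure, and how long is C7-C3 there? The computed saddle point shows C3-C1 measuring 2.35 Å in the transition state and a C7-C3 distance of 1.34 Å in the transition structure. Beside these stands a C7-C3 distance of 1.32 Å at the path's reactant end. The ring-closed structure has C3-C1 measuring 1.52 Å at the path's end, alongside a C7-C3 distance of 1.48 Å at the product end of the path.

What does reaching that saddle point cost, and where does the step finish? The zero is the path's first minimum, in gas-phase electronic energy. Both geometries and energies are those of OrbMol v2 (a neural network potential). For this closure the computation returns a barrier of 2.6 kcal/mol. The step as a whole carries a -35.0 kcal/mol reaction energy from start to end of the path. One initial conformer stands behind the barrier. The potential was trained to match ωB97M-V/def2-TZVPD.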